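The bonds that have to be broken in `C[C@@H:5]1[CH:9]=[C:3](C(F)(F)F)[CH2:6][C:7](=O)[O:1]1>>C/[CH:5]=[CH:9]\[C:3](C(F)(F)F)=[CH2:6].O=[C:7]=[O:1]` are C6-C7 and C5-O1, and no bond joins two atoms that were apart in the reactant. As drawn, from left to right, this step is a retro-hetero-Diels-Alder loss of carbon dioxide from a 3,6-dihydro-2-pyranone to a diene. The reactant is a six-membered cyclic ester. Its ring runs from O1 through the carbonyl carbon C7, the methylene carbon C6 and the alkene carbons C3 and C9 to the stereocentre C5, which closes the ring on O1. C3 carries the trifluoromethyl group, and C5 carries a methyl group and one hydrogen. In the products, C3-C9 drops to a single bond, and C3-C6 and C5-C9 each rise to a double bond. O1-C7 also rises to a double bond, and C7 with its two oxygen atoms makes up the carbon dioxide. The other product is a diene with the chain C5, C9, C3, C6: C6 is its methylene end, and the trifluoromethyl group stands on the inner carbon C3. As drawn, the methyl group and C3 are cis across C5-C9, and C5 is no longer a stereocentre. Every barrier is taken from the reactant at its lowest located minimum; a solvent model enters by single points alone, on the geometries optimised in the gas phase; all barriers rest on electronic energies from B3LYP-D3(BJ)/def2-SVP. For this step a barrier of 44.1 kcal/mol in a conductor-like polarizable continuum model of acetonitrile stands beside one of 44.4 kcal/mol in the SMD (solvation model based on density) continuum model of acetonitrile, a shift of +0.3 kcal/mol with the change of model. With 493 steps of this class counted, eight of ten shifts lie from +0.3 kcal/mol to +1.1 kcal/mol, around a median of +0.7 kcal/mol; this step belongs to those counted and lies at the lower edge of that span. As for a further step of this class, the class's rule gives that step's barrier in the SMD model of acetonitrile as the one in the conductor-like model of acetonitrile plus 0.7 kcal/mol, the margin being 0.4 kcal/mol (so far does the span reach from its median); the margin tells how well the one model's barrier can stand in for the other's, nothing on either model's accuracy; the margin of this class is larger than half of its median shift (0.4 kcal/mol against 0.7 kcal/mol): in eight of ten counted steps the barrier shifts the same way, by +0.3 kcal/mol at one end and +1.1 kcal/mol at the other. On the present step 44.1 kcal/mol plus 0.7 kcal/mol comes out at 44.8 kcal/mol, and the calculation in the SMD model of acetonitrile has 44.4 kcal/mol; the gap, 0.4 kcal/mol, lies inside the margin; without the 0.7 kcal/mol of the rule the gap is 0.3 kcal/mol, the smaller of the two: here the 0.7 kcal/mol takes the estimate further off.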